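The question: in `CS(=O)(=O)[N:8]=[N+:7]=[N-:6].CC(C)O[CH:2]=[CH2:9]>>CC(C)O[C@H:2]1[N:8](S(C)(=O)=O)[N:7]=[N:6][CH2:9]1`, which bonds change, how far have they come at the transition state, and how high is the barrier?

The methanesulfonyl group sits on N8, N7 stands in the middle of the nitrogen chain, and N6 is the free end of that chain. The isopropoxy oxygen sits on C2, and C9 is a bare methylene end. Partner A is `CS(=O)(=O)[N:8]=[N+:7]=[N-:6]`, which bears N6, N7 and N8, and partner B is `[CH2:9]=[CH:2]OC(C)C`, which bears C2 and C9. As drawn, from left to right, this step is a 1,3-dipolar cycloaddition of an azide to an alkene.

As drawn, N8 joins C2 and N6 joins C9, so two bonds form and the product holds a ring of five atoms. The nitrogen with the sulfonyl group meets the carbon with the oxygen, and the free nitrogen end meets the methylene end. C2-C9 drops to a single bond, and so does N8-N7. Three questions are open. Do the two new bonds grow in step? Which of them has come further at the transition state? Which partner gives electrons to the other?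

Charges are IAO charges and bond orders are Wiberg bond orders in the IAO basis, at B3LYP-D3(BJ)/def2-SVP. The optimised saddle point has lengths of 2.42 Å for N8-C2 and 2.06 Å for N6-C9 at the transition state. For the progress of each new bond, N6-C9 stands at 41% of its change in bond order, and N8-C2 stands at 17% of its change in bond order. Along the path N6-C9 changes before N8-C2. As for the shape of the path, the path runs in one stage. This is an early transition state. On the flow of electrons, partner B has given up 0.28 e of charge at the transition state, and partner A has taken up 0.28 e of charge at the transition state.

Now the energies: the level is ωB97M-V/def2-TZVP//B3LYP-D3(BJ)/def2-SVP in the gas phase, the energies are given in free energy (low modes after Grimme, 1 atm) and a barrier is counted from the complex of the two partners, unless something else is named. How high is the climb? The calculation arrives at a barrier that comes to 20.8 kcal/mol above the complex of the two partners, in free energy (low modes after Grimme, 1 atm) at ωB97M-V/def2-TZVP//B3LYP-D3(BJ)/def2-SVP in the gas phase.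

What does it cost to bend each partner into its shape at the saddle point? Here, the electronic distortion energy of partner B at B3LYP-D3(BJ)/def2-SVP in the gas phase, 6.9 kcal/mol, is smaller than that of partner A, 26.3 kcal/mol.

Where does the step end? The path closes with a reaction energy of -19.6 kcal/mol between the minima at the two ends of the path, in free energy (low modes after Grimme, 1 atm) at ωB97M-V/def2-TZVP//B3LYP-D3(BJ)/def2-SVP in the gas phase.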